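The two molecules are `Br[c:1]1[cH:7][cH:4]o[cH:5]1` and `COC(=O)[C:6](F)=[CH2:3]`. In the five-membered ring, bromine sits on C1, and C1 is flanked by C5 and C7. C5 and C4 are the two carbons joined to the ring oxygen, each carrying a hydrogen. In the alkene, C6 bears both the fluorine and the methyl ester group, while C3 is a plain methylene end.

Which bonds must change to reach `COC(=O)[C@@:6]1(F)[C@@H:4]2O[C@@H:5]([C:1](Br)=[CH:7]2)[CH2:3]1`? C4-C6 forms and C5-C3 forms, so the substituted alkene carbon is joined to the ring carbon remote from bromine, and the methylene end to the carbon next to C1. C7-C1 rises to a double bond. C4-C7 drops to a single bond, C1-C5 drops to a single bond, and C6-C3 drops to a single bond. The ring oxygen ends as a bridge between C4 and C5.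

What shape does the saddle point take? In the optimised structure the reacting atoms form a ring of six atoms, the approach is endo, and the ester carbonyl group is s-cis to the reacting C6-C3 double bond.

How high is the barrier, and what does the product side return? Energies need a convention: the level is B3LYP-D3(BJ)/def2-SVP in the gas phase and the energies are given in electronic energy, unless something else is named; a barrier is counted from the separated molecules. All stationary points were optimised at that level, and every other level enters as a single point on those geometries. The search at the geometry's own level yields a barrier in electronic energy above the separated molecules at B3LYP-D3(BJ)/def2-SVP in the gas phase that comes to 14.6 kcal/mol. For the two sides of the step it gives a reaction energy in electronic energy between the separate, relaxed molecules of the two sides at B3LYP-D3(BJ)/def2-SVP in the gas phase that comes to -11.6 kcal/mol.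

What does the same basis set with another functional say? There the calculation finds a barrier in electronic energy above the separated molecules at ωB97X-D/def2-SVP//B3LYP-D3(BJ)/def2-SVP in the gas phase that comes to 17.8 kcal/mol. As for the shift, set against B3LYP-D3(BJ)/def2-SVP, ωB97X-D/def2-SVP//B3LYP-D3(BJ)/def2-SVP raises the barrier, counted from the separated molecules, by 3.2 kcal/mol, both in electronic energy in the gas phase. The accompanying value for the whole step is a reaction energy in electronic energy between the separate, relaxed molecules of the two sides at ωB97X-D/def2-SVP//B3LYP-D3(BJ)/def2-SVP in the gas phase that comes to -16.6 kcal/mol.

And the remaining level, which differs in functional and in basis set alike? The single points come out with a barrier in electronic energy above the separated molecules at M06-2X/def2-TZVP//B3LYP-D3(BJ)/def2-SVP in the gas phase that comes to 18.8 kcal/mol. Beside it stands a reaction energy in electronic energy between the separate, relaxed molecules of the two sides at M06-2X/def2-TZVP//B3LYP-D3(BJ)/def2-SVP in the gas phase that comes to -12.9 kcal/mol. As for the barrier's shift, set against B3LYP-D3(BJ)/def2-SVP, M06-2X/def2-TZVP//B3LYP-D3(BJ)/def2-SVP raises the barrier, counted from the separated molecules, by 4.2 kcal/mol, both in electronic energy in the gas phase.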